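In `[CH2:4]=[NH+:2][CH2-:1].Fc1ccccc1C[C:9]#[CH:6]>>Fc1ccccc1C[C:9]1=[CH:6][CH2:4][NH:2][CH2:1]1`, the bonds to be made are C4-C6 and C1-C9, at the expense of the double bond C4-N2 and the triple bond C6-C9. The step drawn here, read from left to right, is a 1,3-dipolar cycloaddition of an azomethine ylide to an alkyne. The ylide is a chain of three heavy atoms: C4 is a methylene end joined by a double bond to N2, N2 bears one hydrogen and the positive charge, and C1 is a methylene end that carries the negative charge on its single bond to N2. The alkyne is terminal. C6 bears a hydrogen, and C9 bears a methylene group linked to a benzene ring, with fluorine on the ring carbon next to that link. C4-N2 drops to a single bond, and C6-C9 drops to a double bond. New in the product is a five-membered ring that carries no formal charge, in which N2 is a neutral amine nitrogen between C1 and C4, and C9 bears the side chain. Gas phase, electronic energies, barriers from the complex of the two partners; the geometries come from B3LYP-D3(BJ)/def2-SVP. This step's barrier reads 7.0 kcal/mol at B3LYP-D3(BJ)/def2-SVP and 7.4 kcal/mol at B3LYP-D3(BJ)/def2-TZVP, a move by +0.4 kcal/mol. The moves of 37 steps computed alike in its class have the median +0.7 kcal/mol; eight of ten moves range from +0.2 kcal/mol to +1.1 kcal/mol: this step lies inside that span. Take the barrier at B3LYP-D3(BJ)/def2-SVP of a next step computed alike and add the median of its class; the barrier at B3LYP-D3(BJ)/def2-TZVP should lie within 0.5 kcal/mol of that: of the steps counted, eight of ten or more bear that out. This step's own barriers, 7.0 kcal/mol at B3LYP-D3(BJ)/def2-SVP and 7.4 kcal/mol at B3LYP-D3(BJ)/def2-TZVP, differ by 0.4 kcal/mol; with the median added the sum reads 7.7 kcal/mol and misses by 0.3 kcal/mol: within the allowance. The 37 steps counted include this step.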